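What does the step `C[C:4]([CH3:2])=[CH:3][C-:5](C)[N+:8]#[C:6]c1cccnc1>>C[C:4](=[CH2:2])/[CH:3]=[C:5](C)\[N:8]=[CH:6]\c1cccnc1` do to its bonds, and what barrier does the calculation give for it?

The reactant is neutral overall, with a formal negative charge on C5 and a formal positive charge on N8. C5 bears a methyl group and is bonded to N8, which is triply bonded to C6. C6 bears a pyridine ring, attached at the ring position meta to the ring nitrogen. C5 is also bonded to C3, a carbon with one hydrogen, and C3 is double-bonded to C4. C4 bears two methyl groups, and the carbon of one of them is C2, which holds H2.

The step drawn here, read from left to right, is a [1,6] shift of hydrogen from a methyl group, cis to the dipole on the far carbon of the vinyl group, to the nitrile carbon of a C-vinyl nitrile ylide, giving a 2-azatriene.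

The C2-H2 bond breaks and the H2-C6 bond forms. C2 becomes a methylene end, and the C2-C4 bond rises to a double bond. The C4-C3 bond drops to a single bond, and the C3-C5 bond rises to a double bond. The product carries no formal charges: a double bond joins N8 and C6, and C6 now bears the former H2.

Both barriers are electronic energies in the gas phase, counted from the reactant at its lowest located minimum, on geometries from B3LYP-D3(BJ)/def2-SVP. This step's barrier is 10.6 kcal/mol at B3LYP-D3(BJ)/def2-SVP and 14.5 kcal/mol at ωB97M-V/def2-TZVP: it moves by +3.9 kcal/mol. In its class 166 steps are computed alike, median move +2.8 kcal/mol; eight of ten of those steps lie between +2.0 kcal/mol and +3.6 kcal/mol: this step lies over the upper end of that span. On a next step computed alike the B3LYP-D3(BJ)/def2-SVP barrier and the class's median together estimate the barrier that ωB97M-V/def2-TZVP would give, allowance 0.8 kcal/mol: among the steps counted the allowance covered eight of ten or more. Taken as it is, this step's barrier at B3LYP-D3(BJ)/def2-SVP misses the one at ωB97M-V/def2-TZVP by 3.9 kcal/mol; the sum with the median, 13.4 kcal/mol, is 1.1 kcal/mol off, outside the allowance. This step is not among the 166 steps counted.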